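Let us put the two structures side by side and read what is drawn. The reactant is `CC(=O)C(C)CC(C)N`, and with labels on the reacting atoms it is `CC(C[CH:8](C)N)[C:5](C)=[O:6]`. C5 is the carbonyl carbon: it carries a methyl group, the oxygen O6, and the chain carbon that bears a methyl branch. From that chain carbon a methylene group runs on to C8. C8 carries a methyl group, the amino group and the hydrogen H8. The product is `CC1C[C:8](C)(N)[C:5]1(C)[OH:6]`, a ring of four carbons as drawn, with a hydroxyl group and a methyl group on one ring carbon and the amino group and a methyl group on its neighbour.

Now the bonds. C8-C5 forms, and that is what makes the carbon ring. O6-H8 forms, which gives the hydroxyl group. C8-H8 breaks. C5-O6 drops to a single bond. The four reacting atoms C8, H8, O6 and C5 make up a ring of four atoms at the transition state.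

What is open, then? How high is the climb? Where on the path does the transition state lie? How far has each of the three bonds come when we are at the top? And does the path run through in one go, or does it pause somewhere?

We need conventions for this. For the energies, the level is B3LYP-D3(BJ)/def2-SVP in the gas phase and the energies are given in electronic energy, unless something else is named; a barrier is counted from the minimum at the reactant end of the path. For the bonds, bond orders are Wiberg bond orders in the IAO basis.

We walk from the reactant end. The things to watch in the molecule are the distance between the two carbons, the distance from the oxygen to the hydrogen, and the hold that C8 has on H8. In the calculation, at 26% of the stretch of the path in which the bonds change the electronic energy at B3LYP-D3(BJ)/def2-SVP in the gas phase is 42.7 kcal/mol above the minimum at the reactant end of the path, with C8-C5 at 2.24 Å (bond order 0.06), O6-H8 at 1.86 Å (0.00), C8-H8 at 1.08 Å (0.73).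

Next we ask about the shape of the whole path, and here the path has a single stage. As for the top of it, the transition state lies at 68% of the stretch of the path in which the bonds change. Taking the bond changes as the yardstick, judged by how far the bond changes have come, the transition state is central.

How high is that top? The computed path has a barrier of 85.1 kcal/mol in electronic energy above the minimum at the reactant end of the path at B3LYP-D3(BJ)/def2-SVP in the gas phase. A second energy on the same geometries gives a barrier of 85.3 kcal/mol in electronic energy above the minimum at the reactant end of the path at ωB97M-V/def2-TZVP//B3LYP-D3(BJ)/def2-SVP in the gas phase.

Now the question of how the three bonds stand relative to one another at the saddle point. For the carbon-carbon bond, at the transition state, C8-C5 is less advanced than C8-H8. For the bond from oxygen to hydrogen, at the transition state, O6-H8 is less advanced than C8-H8.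

We can also mark where each bond passes its midpoint. For the bond that breaks, C8-H8 is half changed at 54% of the stretch of the path in which the bonds change. For the two that form, C8-C5 is half changed at 70% of that stretch, and O6-H8 is half changed at 73% of that stretch.

What remains is to look at the molecule just past the top, with the same three distances in view, and to see where H8 now sits between C8 and O6 and what the two carbons have made of their contact. On the product side of the saddle point, at 74% of the stretch of the path in which the bonds change the electronic energy at B3LYP-D3(BJ)/def2-SVP in the gas phase is 81.0 kcal/mol above the minimum at the reactant end of the path, with C8-C5 at 1.99 Å (bond order 0.54), O6-H8 at 1.19 Å (0.47), C8-H8 at 1.71 Å (0.09).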